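The bonds to change in `C=C(N)/[CH:2]=[CH:1]/[NH:7]CO>>C=C(N)[C@H:2]1[CH-:1][N@H+:7]1CO` are N7-C2, which forms, and C1-C2, which drops to a single bond. What changes in this step is this: a carbon-nitrogen bond forms and a carbon-carbon double bond becomes a single bond; the class of this step holds steps that start from one molecule, taken from a public data set and computed anew, that share one pattern of such changes with it. The class takes in which changing bonds share an atom and leaves out all else in a structure; in size the members go up to 10 non-hydrogen atoms. The reactant is a neutral open chain with no ring in it. C1 and C2 carry one hydrogen each and are drawn trans across their double bond. C1 is bonded to N7, a secondary amine nitrogen whose other two substituents are a hydrogen and a hydroxymethyl group. C2 is bonded to the substituted carbon of a vinyl unit, a carbon that bears an amino group and is double-bonded to a terminal methylene. Only C1 stands between N7 and C2 in the chain, and the two ends of the new bond are thereby one atom apart. The new N7-C2 bond closes a three-membered ring of C1, C2 and N7. In this ring C2 bears a hydrogen and the aminovinyl group, C1 bears one hydrogen and a formal negative charge, and N7 bears a hydrogen, the hydroxymethyl group and a formal positive charge. The product is neutral overall, and C2 and N7 are drawn as stereocentres of defined configuration. Gas phase, electronic energies, barriers from the minimum at the reactant end of the path; the geometries come from B3LYP-D3(BJ)/def2-SVP. -1.7 kcal/mol: by so much this step's barrier moves from B3LYP/def2-SVP, 82.5 kcal/mol, to B3LYP-D3(BJ)/def2-SVP, 80.8 kcal/mol. The 96 steps of its class computed alike show -0.4 kcal/mol in the median for that change, eight of ten between -1.3 kcal/mol and +0.4 kcal/mol: this step lies under the lower end of that span. A small median move, -0.4 kcal/mol: the allowance is what to mind; for a next step computed alike expect the barrier at B3LYP-D3(BJ)/def2-SVP within 0.9 kcal/mol of its barrier at B3LYP/def2-SVP plus the class's median: in the class itself that held for eight of ten or more of the steps. Taken as it is, this step's barrier at B3LYP/def2-SVP misses the one at B3LYP-D3(BJ)/def2-SVP by 1.7 kcal/mol; with the median added it reads 82.1 kcal/mol and misses by 1.3 kcal/mol: outside the allowance. This step belongs to the 96 steps counted.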